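I look at the groups first. In `CO/[CH:8]=[CH:4]/[CH:7]=[CH:3]/CCC[CH:5]=[CH2:1]>>CO[C@@H:8]1[CH2:1][C@H:5]2CCC[C@@H:3]2[CH:7]=[CH:4]1`, a methoxy group sits on C8. C8 starts a run of two double bonds, C4-C8 and C3-C7. C3 carries a chain of three carbons. That chain runs to C5, and C5 is double-bonded to the terminal methylene C1.

The step drawn here, read from left to right, is an intramolecular Diels-Alder reaction.

I commit to the bonds. C3-C5 forms and C8-C1 forms. C5-C1 drops to a single bond. C3-C7 and C4-C8 drop to single bonds. C7-C4 rises to a double bond. The product holds a five-membered ring fused to a six-membered ring. The methoxy group stays on C8. The saddle point of this path has a trans ring fusion.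

What should the climb cost? The forecaster reasoned that the methoxy group would make the diene electron-rich. It reasoned that the alkene had no acceptor, so it expected no strong electronic matching. The forecaster thought the tether would help by bringing the partners together. It judged that a trans fusion would need a more twisted tether and should cost a little extra. The forecaster expected two pi bonds to be traded for two sigma bonds, and it expected that trade to release energy. It thought the trans-fused skeleton would take some of that back, and it thought the lost conjugation between diene and methoxy group would do the same.

I need a convention before any energy. What follows is electronic energy at ωB97M-V/def2-TZVP on geometries from B3LYP-D3(BJ)/def2-SVP in the gas phase, with each barrier counted from the reactant at its lowest located minimum, wherever nothing else is named. For this step the calculation gives a barrier of 29.7 kcal/mol above the reactant at its lowest located minimum, in electronic energy at ωB97M-V/def2-TZVP//B3LYP-D3(BJ)/def2-SVP in the gas phase. The blind forecast of 29.0 kcal/mol for the barrier in electronic energy above the reactant at its lowest located minimum at ωB97M-V/def2-TZVP//B3LYP-D3(BJ)/def2-SVP in the gas phase was 0.7 kcal/mol too low, which counts as a hit.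

Now I go kind by kind. Zero-point energy is the vibrational energy that a molecule keeps at absolute zero. With that term included, I write down a barrier of 30.5 kcal/mol above the reactant at its lowest located minimum, in electronic energy with zero-point energy at ωB97M-V/def2-TZVP//B3LYP-D3(BJ)/def2-SVP in the gas phase. Enthalpy brings a barrier of 29.1 kcal/mol above the reactant at its lowest located minimum, in enthalpy at ωB97M-V/def2-TZVP//B3LYP-D3(BJ)/def2-SVP in the gas phase. Free energy brings a barrier of 33.7 kcal/mol above the reactant at its lowest located minimum, in free energy (harmonic, 1 atm) at ωB97M-V/def2-TZVP//B3LYP-D3(BJ)/def2-SVP in the gas phase. The low modes come next, and their treatment gives a barrier of 32.6 kcal/mol above the reactant at its lowest located minimum, in free energy (low modes after Grimme, 1 atm) at ωB97M-V/def2-TZVP//B3LYP-D3(BJ)/def2-SVP in the gas phase. I change the standard state and note a barrier of 33.7 kcal/mol above the reactant at its lowest located minimum, in free energy (harmonic, 1 M) at ωB97M-V/def2-TZVP//B3LYP-D3(BJ)/def2-SVP in the gas phase. Both changes at once leave a barrier of 32.6 kcal/mol above the reactant at its lowest located minimum, in free energy (low modes after Grimme, 1 M) at ωB97M-V/def2-TZVP//B3LYP-D3(BJ)/def2-SVP in the gas phase.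

Next I move the zero. The minimum at the reactant end of the path is a starting point of its own. From there I count a barrier of 26.0 kcal/mol above the minimum at the reactant end of the path, in electronic energy at ωB97M-V/def2-TZVP//B3LYP-D3(BJ)/def2-SVP in the gas phase.

Now the product. The path ends with a reaction energy that comes to -33.6 kcal/mol between the minima at the two ends of the path, in electronic energy at ωB97M-V/def2-TZVP//B3LYP-D3(BJ)/def2-SVP in the gas phase. The same path also shows a reaction energy that comes to -28.7 kcal/mol between the minima at the two ends of the path, in electronic energy at B3LYP-D3(BJ)/def2-SVP in the gas phase. I also write down a reaction energy that comes to -31.0 kcal/mol between the reactant and the product, each at its lowest located minimum, in electronic energy at ωB97M-V/def2-TZVP//B3LYP-D3(BJ)/def2-SVP in the gas phase. The blind forecast of -34.0 kcal/mol for the reaction energy in electronic energy between the reactant and the product, each at its lowest located minimum at ωB97M-V/def2-TZVP//B3LYP-D3(BJ)/def2-SVP in the gas phase was 3.0 kcal/mol too low.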